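Student: In this fragmentation the carboxyl carbon seems to hop from one carbon to another while a ketene falls out; which bond goes when, and how high is the barrier?

Let us begin with what the drawing shows. The reactant is `C=[C:1](C)[C:5](=O)[C@@H:4](C)[C:7](=O)O`. C5 is the ketone carbon. On one side it is bonded to C1, an alkene carbon that carries a methyl group and a terminal methylene. On the other side it is bonded to C4, which carries a methyl group, one hydrogen and the carboxyl carbon C7. The products are `C[CH:4]=[C:5]=O` and `C=[C:1](C)[C:7](=O)O`. In the second product C7 sits on C1, so C7-C1 forms. C4-C7 breaks, and C5-C1 breaks. C4-C5 rises to a double bond. The four carbons C1, C5, C4 and C7 make up the ring of four atoms at the transition state.

What would one expect from the structures alone? A forecaster who saw only the drawings thought that a four-center migration of carbon has no good orbital pathway and should be expensive. It reasoned that the substituents would help somewhat, and it guessed the height of the barrier with that in mind. The forecaster argued that the carboxyl carbon is electrophilic, so that its departure from C4 with some separation of charge should be the natural opening motion. It therefore expected C4-C7 to give way before C5-C1 does. The forecaster pictured a path in two stages through one transition state, in which the carboxyl group would detach and would then be captured by C1 as the ketene is released. The transition state was expected to be central.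

Now we walk along the computed path. Two conventions come first. For bonding, the charges are IAO charges and the bond orders are of Wiberg's kind, in the IAO basis. For the heights, energies are given in electronic energy at B3LYP-D3(BJ)/def2-SVP in the gas phase, unless something else is named, and a barrier is counted from the minimum at the reactant end of the path.

The place to stop and look at all three forming or breaking bonds of the ring is the top of the path. There, 48% into the stretch of the path in which the bonds change, the electronic energy at B3LYP-D3(BJ)/def2-SVP in the gas phase stands at 88.4 kcal/mol above the minimum at the reactant end of the path; C7-C1 is 1.75 Å long (bond order 0.67), C4-C7 is 1.64 Å long (0.76), C5-C1 is 2.09 Å long (0.29). On its location along the path: the blind forecast that the transition state would be central holds: judged by how far the bond changes have come, the transition state is central.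

Which bond moves when is the next question. Along the path C5-C1 and C7-C1 change together. The bond from C4 to the carboxyl carbon is a separate matter, and along the path C4-C7 lags behind C7-C1. Now the sequence of the two breaking bonds. The blind forecast that C4-C7 would change before C5-C1 along the path does not hold: along the path C4-C7 lags behind C5-C1. As for the shape of the path, the forecast that the path would run in two stages does not hold: the path runs in one stage.

Past the top, look at what still joins the two fragments near the product end. In the calculation, 99% into the stretch of the path in which the bonds change, the electronic energy at B3LYP-D3(BJ)/def2-SVP in the gas phase stands at 45.5 kcal/mol above the minimum at the reactant end of the path; C7-C1 is 1.52 Å long (bond order 0.96), C4-C7 is 2.29 Å long (0.11), C5-C1 is 2.65 Å long (0.01).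

Finally, your question about the height. The optimised path has a barrier in electronic energy above the minimum at the reactant end of the path at B3LYP-D3(BJ)/def2-SVP in the gas phase that comes to 88.4 kcal/mol. A single-point energy on the same geometries yields a barrier in electronic energy above the minimum at the reactant end of the path at ωB97M-V/def2-TZVP//B3LYP-D3(BJ)/def2-SVP in the gas phase that comes to 88.6 kcal/mol. The blind forecast of 50.0 kcal/mol for the barrier in electronic energy above the minimum at the reactant end of the path at B3LYP-D3(BJ)/def2-SVP in the gas phase came out 38.4 kcal/mol too low.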